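Begin at the reactant end of the path, before any bond has started to change, and look at what is drawn: `Fc1ccc(-[c:9]2[n:4][n:2][n:6](-c3ccccc3)[n:1]2)cc1>>Fc1ccc([C:9]#[N+:1][N-:6]c2ccccc2)cc1.[N:4]#[N:2]`. The step drawn here, read from left to right, is a loss of dinitrogen from a 2,5-disubstituted tetrazole to a nitrile imine.

What do you have on the left? The molecule is `Fc1ccc(-[c:9]2[n:4][n:2][n:6](-c3ccccc3)[n:1]2)cc1`, a tetrazole: a five-membered ring of one carbon atom and four nitrogen atoms. Walk round it with the labels in hand. C9 is the ring carbon, and its neighbours in the ring are N4 and N1. From N4 you pass to N2, from N2 to N6, and from N6 to N1, which brings you back to C9.

What does each of these atoms bear? C9 carries a fluorophenyl group, a benzene ring with fluorine at the position opposite its link to C9. N6 carries a plain phenyl group. N1, N2 and N4 carry nothing beyond their ring neighbours. N2 and N4 are adjacent, and they stand between the two substituted atoms, with C9 next to N4 and N6 next to N2. N1 stands between the same two substituted atoms on the other side of the ring.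

Now, what has to happen between the two ends? Two bonds break: C9-N4 and N6-N2. Nothing on the right is joined by a bond that is absent on the left. Cut those two and the ring opens into two fragments. One fragment is the pair N2 and N4, which leaves as `[N:4]#[N:2]`; N2-N4, a ring bond on the left, is drawn as a triple bond on the right. The other fragment is `Fc1ccc([C:9]#[N+:1][N-:6]c2ccccc2)cc1`, the nitrile imine, an open chain of C9, N1 and N6. In it C9-N1 is drawn as a triple bond, N1 carries a formal positive charge and N6 a formal negative charge. Where do the two groups end up? The fluorophenyl group stays on C9 and the phenyl group stays on N6, at the two ends of that chain.

How far a bond has come means the share that it has made of its change in Wiberg bond order between the path's two ends; energies are electronic, at B3LYP-D3(BJ)/def2-SVP, in the gas phase, counted from the minimum at the reactant end of the path. This step's barrier is 39.2 kcal/mol and its reaction energy +19.2 kcal/mol. The saddle point has C9-N4 at 1.79 Å (bond order 0.52) and N6-N2 at 2.21 Å (bond order 0.29). At the saddle point the two breaking bonds have come 69% of their way on the mean; its class, 74 steps computed alike, has a median of 68%, with eight of ten from 67% to 71%: this step lies inside that span. These steps split at their median reaction energy, +20.4 kcal/mol: the less uphill half has its saddle points at a median of 68%, the other half at 69%: within a point of each other: in this class the two halves do not part; this step is of the less uphill half. Three classes, computed alike and ordered by their median reaction energies, each with that median and, behind it, the median of how far the bonds have come at its saddle points: a 1,3-dipolar cycloaddition of an azomethine ylide to an alkene, 258 steps: -43.0 kcal/mol, 27%; a transfer of two hydrogens from an amine borane to an imine, 36 steps: -19.1 kcal/mol, 38%; this step's class, 74 steps: +20.4 kcal/mol, 68%. In this step's class the bonds have come within 3 points of the class's median in eight of ten or more of the steps: so much to allow for on a next step of the class.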